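Look at the two furans as drawn, `N#C[c:1]1[cH:2][cH:4]o[cH:3]1` and `CO[c:1]1[cH:2][cH:4]o[cH:3]1`, and at the alkene `CC(=O)/[CH:5]=[CH:8]/Cl`, which carries an acetyl group on C5 and a chlorine on C8. What has been changed? One group on C1: cyano in one member, methoxy in the other. Does C1 itself gain a bond? No. The two bonds that form are C3-C5 and C4-C8, and C1 is joined to C3, one of the two furan carbons beside the oxygen. The varied group sits next to a reacting atom.

What should this change do? The forecaster expected the acetyl group and the chlorine to pull density out of the alkene. It reasoned that the furan would supply the electrons. It reasoned that the methoxy group would feed the ring and that the cyano group would drain it. The cyano furan should then be an even more reluctant diene. The forecaster thought that joining C3 to C5 would be the less ideal orientation for the methoxy furan. It concluded that the activation of the ring would outweigh that mismatch. It expected the methoxy member to have the lower barrier and it guessed a size for the gap.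

Now the energies: energies are given in electronic energy at ωB97M-V/def2-TZVP//B3LYP-D3(BJ)/def2-SVP in the gas phase, unless something else is named, and a barrier is counted from the separated molecules. The blind forecast that the methoxy member would have the lower barrier holds: the barrier in electronic energy above the separated molecules at ωB97M-V/def2-TZVP//B3LYP-D3(BJ)/def2-SVP in the gas phase for the cyano member, 20.5 kcal/mol, is higher than that for the methoxy member, 13.9 kcal/mol. How far apart do the two members lie? The barrier in electronic energy above the separated molecules at ωB97M-V/def2-TZVP//B3LYP-D3(BJ)/def2-SVP in the gas phase of the cyano member lies 6.6 kcal/mol above that of the methoxy member. As for the size of that gap, the blind forecast of 3.0 kcal/mol for the gap by which the methoxy member would lie below the other, both barriers taken in electronic energy above the separated molecules at ωB97M-V/def2-TZVP//B3LYP-D3(BJ)/def2-SVP in the gas phase, came out 3.6 kcal/mol too small.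

Now open up the transition states, and fix your terms before you read them: the charges are IAO charges and the bond orders are of Wiberg's kind, in the IAO basis, at B3LYP-D3(BJ)/def2-SVP. Which bond do you ask about? Take C3-C5, the new bond at the carbon joined to C1. How far has it come? The share of its change in bond order that C3-C5 has made at the transition state of the methoxy member, 27%, is smaller than that at the transition state of the cyano member, 37%. And what of the charge on C3 itself? The charge on C3 at the transition state of the cyano member, 0.08 e, is more positive than that at the transition state of the methoxy member, 0.04 e.

Turn now to the other new bond, C4-C8, and to the remaining reacting carbons. The two members are about the same in the share of its change in bond order that C4-C8 has made, the charge on C4, the charge on C8 and the charge on C5, all at the transition state. Next, set the two new bonds of one furan against each other: C4-C8 is further along than C3-C5 at the transition state of the methoxy member. Where do the transition states stand on the path? The transition state is central in both members.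

And where does the step end? The reaction energy in electronic energy between the separate, relaxed molecules of the two sides at ωB97M-V/def2-TZVP//B3LYP-D3(BJ)/def2-SVP in the gas phase for the cyano member, -13.3 kcal/mol, is higher than that for the methoxy member, -21.4 kcal/mol. Finally, you have a second pair of barriers to read: the barrier in electronic energy above the separated molecules at B3LYP-D3(BJ)/def2-SVP in the gas phase for the methoxy member, 8.8 kcal/mol, is lower than that for the cyano member, 17.0 kcal/mol.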